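Exam question: how high is the barrier of this step, and what do several levels of theory give for it on the same optimised structures?

In `N#CC[N:7]=[N+:4]=[N-:6].CC(C)[C:1]1=[CH:3]CCC1>>CC(C)[C@@:1]12CCC[C@@H:3]1[N:7](CC#N)[N:4]=[N:6]2`, N7 of the azide carries a methylene group that bears the cyano group, N4 holds the formal positive charge and N6 the formal negative charge. In the alkene, C1 and C3 are joined by the double bond of a five-membered carbon ring; C1 carries the isopropyl group and C3 one hydrogen. In the product N7 is bonded to C3 and N6 to C1, so two bonds form, N7-C3 and N6-C1, and a new five-membered ring of C1, C3, N7, N4 and N6 closes. In the same step C3-C1 drops to a single bond, and N7-N4 drops to a single bond.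

The step drawn here, read from left to right, is a 1,3-dipolar cycloaddition of an azide to an alkene.

The saddle point and the minima on both sides were optimised at B3LYP-D3(BJ)/def2-SVP, and every other level here is a single point on those geometries. At the saddle point the reacting atoms form a ring of five atoms. How high does the barrier stand at the level of the geometry? What does each of the other levels give for this same saddle point, and what for the energy of the whole step?

Unless something else is named, barriers are counted from the separated molecules and given in electronic energy, in the gas phase, at B3LYP-D3(BJ)/def2-SVP. The starting figure for this step is a barrier of 10.4 kcal/mol at B3LYP-D3(BJ)/def2-SVP in the gas phase, in electronic energy, above the separated molecules. The next single point yields a barrier of 11.1 kcal/mol at PBE0-D3(BJ)/def2-SVP//B3LYP-D3(BJ)/def2-SVP in the gas phase, in electronic energy, above the separated molecules. Another single point on the same saddle point yields a barrier of 16.0 kcal/mol at M06-2X/6-311+G(d,p)//B3LYP-D3(BJ)/def2-SVP in the gas phase, in electronic energy, above the separated molecules. The third single point delivers a barrier of 20.3 kcal/mol at M06-2X/def2-TZVP//B3LYP-D3(BJ)/def2-SVP in the gas phase, in electronic energy, above the separated molecules.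

Now the energy of the whole step, product against reactants. The calculation starts from a reaction energy of -36.4 kcal/mol at B3LYP-D3(BJ)/def2-SVP in the gas phase, in electronic energy, between the separate, relaxed molecules of the two sides. The first single point yields a reaction energy of -43.8 kcal/mol at PBE0-D3(BJ)/def2-SVP//B3LYP-D3(BJ)/def2-SVP in the gas phase, in electronic energy, between the separate, relaxed molecules of the two sides. The second yields a reaction energy of -40.1 kcal/mol at M06-2X/6-311+G(d,p)//B3LYP-D3(BJ)/def2-SVP in the gas phase, in electronic energy, between the separate, relaxed molecules of the two sides. The third delivers a reaction energy of -35.0 kcal/mol at M06-2X/def2-TZVP//B3LYP-D3(BJ)/def2-SVP in the gas phase, in electronic energy, between the separate, relaxed molecules of the two sides.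

How far does each barrier lie from the one at the level of the geometry? With B3LYP-D3(BJ)/def2-SVP as the reference, PBE0-D3(BJ)/def2-SVP//B3LYP-D3(BJ)/def2-SVP moves the barrier, counted from the separated molecules, by no more than 0.7 kcal/mol, in electronic energy in the gas phase: the two values count as about the same. Next, with B3LYP-D3(BJ)/def2-SVP as the reference, M06-2X/6-311+G(d,p)//B3LYP-D3(BJ)/def2-SVP gives a barrier, counted from the separated molecules, that is 5.6 kcal/mol higher, in electronic energy in the gas phase. Finally, with B3LYP-D3(BJ)/def2-SVP as the reference, M06-2X/def2-TZVP//B3LYP-D3(BJ)/def2-SVP gives a barrier, counted from the separated molecules, that is 9.9 kcal/mol higher, in electronic energy in the gas phase.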